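I start where the forecaster started, with nothing but the drawn molecules. The forecaster thought at once of a sigmatropic shift of the aza-Cope type running through a six-membered cyclic arrangement. Let me check that against the drawing myself.

The reactant is `C[N:6]([CH2:9][CH:5]=[CH2:8])[C:2](C#N)=[CH2:3]`. N6 carries a methyl group, the methylene C9 and the carbon C2. C2 bears the cyano group and is doubly bonded to the methylene C3. From C9 the allyl chain goes on to C5 and ends at the methylene C8. The product is `C/[N:6]=[C:2](\C#N)[CH2:3][CH2:8][CH:5]=[CH2:9]`. There N6 is doubly bonded to C2, and C3 is joined to C8. I commit to the bookkeeping. C3-C8 forms. N6-C9 breaks. C2-N6 rises to a double bond. C9-C5 rises to a double bond. C3-C2 drops to a single bond. C5-C8 drops to a single bond. The atoms N6, C2, C3, C8, C5 and C9 make a ring of six reacting atoms, and the calculation has it as a chair.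

Now the forecaster's way to its guesses. The forecaster reasoned that the methyl-bearing nitrogen pushes electron density into the enamine double bond and would make C3 nucleophilic toward C8. It reasoned that the cyano group pulls the other way and would polarise the reacting system. The forecaster argued that this polarisation should stabilise charge separation along the path, so that the barrier should come down from what an unsubstituted parent would need. For the geometry, the forecaster expected the stretched nitrogen-carbon bond to be the tighter contact and the incipient carbon-carbon bond to be the wider one. The forecaster judged that such a pair of distances would describe a saddle point neither reactant-like nor product-like, and it guessed central.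

That is the forecast. I move on to the calculation, geometry before energy.

The bond that breaks comes up for inspection. It starts from an N6-C9 distance of 1.47 Å at the reactant end of the path. The optimised saddle point has an N6-C9 distance of 1.92 Å at the transition state. On this stretched bond, the forecast of 1.98 Å for N6-C9 came out 0.06 Å too long, which counts as a hit.

Next the bond that forms. At the saddle point I find a C3-C8 distance of 2.11 Å, and the path ends with a C3-C8 distance of 1.54 Å at the product end of the path. The blind forecast of 2.25 Å for C3-C8 at the transition state came out 0.14 Å too long, which counts as a hit.

Is it a true saddle point? The frequency analysis shows a single imaginary frequency of 571i cm-1. Within that mode, N6-C9 makes up 61% of the stretching of the two forming and breaking bonds in the imaginary mode, and C3-C8 makes up 39% of the stretching of the two forming and breaking bonds in the imaginary mode.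

How far has each bond come? I need a convention for that: the bond orders are of Wiberg's kind, in the IAO basis and the charges are IAO charges, at B3LYP-D3(BJ)/def2-SVP. The computed electronic structure shows a bond order of 0.44 for C3-C8 at the transition state and a bond order of 0.53 for N6-C9. The four bonds of the frame come next. Two of them have a bond order of 1.35 for C2-N6 and a bond order of 1.37 for C9-C5. The other two have a bond order of 1.38 for C3-C2 and a bond order of 1.48 for C5-C8. In terms of progress, C3-C8 has made 44% of its change in bond order, and N6-C9 has made 46% of its change in bond order. The analysis also returns a synchronicity of 0.98 at the transition state. As for the course of the path, along the path the bonds change in one stage. Where the saddle point lies between the two ends is now the question: the blind forecast that the transition state would be central holds: this is a central transition state.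

The energies remain. I fix the convention before any number: unless something else is named, an energy here is an electronic energy with zero-point energy at ωB97M-V/def2-TZVP on geometries from B3LYP-D3(BJ)/def2-SVP in the gas phase, and a barrier is counted from the reactant at its lowest located minimum. The thermodynamics of the step come out as a reaction energy in electronic energy with zero-point energy between the separate, relaxed molecules of the two sides at ωB97M-V/def2-TZVP//B3LYP-D3(BJ)/def2-SVP in the gas phase that comes to -8.5 kcal/mol. I look at the medium too. For acetonitrile, going from the gas phase to the SMD (solvation model based on density) continuum model of acetonitrile at B3LYP-D3(BJ)/def2-SVP, in electronic energy, lowers the barrier, counted from the reactant at its lowest located minimum, by 1.3 kcal/mol. For toluene, going from the gas phase to the SMD (solvation model based on density) continuum model of toluene at B3LYP-D3(BJ)/def2-SVP, in electronic energy, moves the barrier, counted from the reactant at its lowest located minimum, by 0.7 kcal/mol, which counts as about the same.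

Then the climb itself, across the functionals. One functional yields a 30.7 kcal/mol barrier in electronic energy with zero-point energy above the reactant at its lowest located minimum at B3LYP-D3(BJ)/def2-TZVP//B3LYP-D3(BJ)/def2-SVP in the gas phase. Another yields a 33.9 kcal/mol barrier in electronic energy with zero-point energy above the reactant at its lowest located minimum at M06-2X/6-311+G(d,p)//B3LYP-D3(BJ)/def2-SVP in the gas phase. The reference calculation arrives at a 35.6 kcal/mol barrier in electronic energy with zero-point energy above the reactant at its lowest located minimum at ωB97M-V/def2-TZVP//B3LYP-D3(BJ)/def2-SVP in the gas phase. Set against that value, the blind forecast of 26.0 kcal/mol for the barrier in electronic energy with zero-point energy above the reactant at its lowest located minimum at ωB97M-V/def2-TZVP//B3LYP-D3(BJ)/def2-SVP in the gas phase came out 9.6 kcal/mol too low.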